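How far can the median of a class stand in for one of its members? We put that question on the board beside a single case and walk through it slowly.

We start with the drawing, `C[C@@]1(O)C[N:4]2C[C@@H:1]12>>C[C@@]1(O)C[NH+:4]2C[C-:1]12`. The reactant `C[C@@]1(O)C[N:4]2C[C@H:1]21` is a bicycle: a three-membered ring holding the nitrogen is fused to a four-membered ring, and the two rings meet along the bond between N4 and C1. The four-membered ring also holds a carbon that bears a methyl group and a hydroxyl group. C1 is the bridgehead carbon, and it carries H1. N4, its direct neighbour, has three bonds to carbon and bears no hydrogen.

Now the product, `C[C@@]1(O)C[NH+:4]2C[C-:1]21`. The carbon skeleton is drawn as it was. H1 now stands on nitrogen. C1-H1 breaks, N4-H1 forms, and the drawing puts a positive formal charge on N4 and a negative one on C1. The hydrogen moves between two atoms that are themselves bonded, so C1, N4 and H1 close a ring of three atoms at the transition state.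

What does that shift cost? Before we write an energy on the board we fix the convention: the level is ωB97M-V/def2-TZVP//B3LYP-D3(BJ)/def2-SVP in the gas phase and the energies are given in electronic energy, unless something else is named; a barrier is counted from the minimum at the reactant end of the path. For our bicycle the calculation finds a barrier of 56.6 kcal/mol in electronic energy above the minimum at the reactant end of the path at ωB97M-V/def2-TZVP//B3LYP-D3(BJ)/def2-SVP in the gas phase. The charged product lies at a reaction energy of 39.6 kcal/mol in electronic energy between the minima at the two ends of the path at ωB97M-V/def2-TZVP//B3LYP-D3(BJ)/def2-SVP in the gas phase.

Next we step back from this molecule. What do the members share?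

The class is defined by the bonds that form and break (N4-H1 forms, and C1-H1 breaks), by one reactant molecule and by the data set of Grambow, Pattanaik and Green, computed anew at B3LYP-D3(BJ)/def2-SVP; nothing else is shared by rule. The numbers of the class are counted over 52 of the reactions of this class from the data set of Grambow, Pattanaik and Green that we have computed anew, drawn by lot, each with a path of our own that joins its two ends.

Over that sample we have a median barrier of the class of 69.9 kcal/mol in electronic energy above the minimum at the reactant end of the path. Alongside it stands a median reaction energy of the class of 50.1 kcal/mol in electronic energy. The median is our anchor, and it is a median, not the barrier of our own reaction.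

What does the card say of our case when our case is taken out of the count? Here the class card's estimate of 70.0 kcal/mol for the barrier in electronic energy above the minimum at the reactant end of the path at ωB97M-V/def2-TZVP//B3LYP-D3(BJ)/def2-SVP in the gas phase, made without this reaction, came out 13.4 kcal/mol too high. How well does such a card do over its own sample? The test gives a mean absolute error of 6.9 kcal/mol for the card's own estimate of the barrier in electronic energy (the median of the other members), each member left out in turn, and for 13% of the members the left-out estimate lies within two kcal/mol of the calculated barrier.

The lengths come next, and we ask the same of them. For the bond to nitrogen the sample shows a median N4-H1 length of 1.18 Å at the transition states of the class and a 90th-percentile N4-H1 length of 1.27 Å. For the bond to carbon it shows a 10th-percentile C1-H1 length of 1.35 Å. Turned on our reaction, the class card's estimate of 1.18 Å for N4-H1 at the transition state, made without this reaction, came out 0.06 Å too short, and the class card's estimate of 1.39 Å for C1-H1 at the transition state, made without this reaction, came out 0.05 Å too long. As to where the saddle point sits on the path, this is a central transition state. The optimised saddle point of our bicycle has 1.24 Å for N4-H1 and 1.34 Å for C1-H1 at the transition state.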